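Question: for the fragmentation `C[C@@H:1]1C[O:4][C:5](=O)[NH:8]1>>C[C@@H:1]1C[O:4]1.O=[C:5]=[NH:8]`, follow the changing bonds along the computed path and state where the transition state lies, in which order the bonds change and how high the barrier is.

The reacting atoms C1, O4, C5 and N8 form a ring of four atoms at the transition state. In the reactant `C[C@@H:1]1C[O:4][C:5](=O)[NH:8]1` they belong to a five-membered ring. That ring runs from C1 through a methylene carbon to O4, on to the carbonyl carbon C5, then to N8 and back to C1. C1 carries a methyl group, N8 carries a hydrogen, and C5 carries the carbonyl oxygen outside the ring. The products are `C[C@@H:1]1C[O:4]1`, a three-membered ring of C1, the methylene carbon and O4, and `O=[C:5]=[NH:8]`, which keeps N8, C5 and the carbonyl oxygen in a chain.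

Reading the two sides against each other names the bonds. C1-O4 forms and closes the three-membered ring. C1-N8 breaks, which frees the nitrogen from the stereocentre. C5-O4 breaks, which frees the carbonyl carbon from the ring oxygen. N8-C5 rises to a double bond in the departing fragment. The bond from the methylene carbon to O4 and the bond from the methylene carbon to C1 are the same on both sides.

Three things are open. Where along the path does the transition state lie? Do the two breaking bonds and the forming bond change at once, or does one of them go ahead of the others? How high is the barrier?

Two conventions are needed for the walk along the path. For the energies, what follows is electronic energy at B3LYP-D3(BJ)/def2-SVP in the gas phase wherever nothing else is named, with each barrier counted from the minimum at the reactant end of the path. For the bonds, bond orders are Wiberg bond orders in the IAO basis.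

The place to look on the reactant side of the path is C1, which has to give up its nitrogen and take up the ring oxygen. The calculation finds that at 24% of the stretch of the path in which the bonds change the electronic energy at B3LYP-D3(BJ)/def2-SVP in the gas phase is 69.5 kcal/mol above the minimum at the reactant end of the path, with C1-O4 at 2.25 Å (bond order 0.03), C1-N8 at 2.24 Å (0.67), C5-O4 at 1.40 Å (0.93).

The next thing to settle is the position of the transition state. In the calculation, the transition state lies at 52% of the stretch of the path in which the bonds change. The bond to watch there is the one between the stereocentre and the nitrogen, set against its replacement: at the transition state, C1-N8 is further along than C1-O4. The same comparison can be made with the bond between the ring oxygen and the carbonyl carbon: at the transition state, C1-N8 is further along than C5-O4.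

The next atom to look at is O4, which stands between its old partner C5 and its new partner C1. On the product side, at 74% of the stretch of the path in which the bonds change the electronic energy at B3LYP-D3(BJ)/def2-SVP in the gas phase is 76.7 kcal/mol above the minimum at the reactant end of the path, with C1-O4 at 1.69 Å (bond order 0.74), C1-N8 at 2.59 Å (0.04), C5-O4 at 1.75 Å (0.40).

What is the sequence over the whole path? As for the forming bond, along the path C1-O4 lags behind C1-N8. As for the second breaking bond, along the path C5-O4 lags behind C1-N8. On the shape of the profile, the path has a single stage.

That leaves the height of the climb. The path itself has a barrier of 94.6 kcal/mol in electronic energy above the minimum at the reactant end of the path at B3LYP-D3(BJ)/def2-SVP in the gas phase. A single-point energy on the same geometries yields a barrier of 95.7 kcal/mol in electronic energy above the minimum at the reactant end of the path at ωB97M-V/def2-TZVP//B3LYP-D3(BJ)/def2-SVP in the gas phase.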